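On seeing the structures, the forecaster thought of a bimolecular elimination. The drawn species are `C[O-]` and `CC(C)Br` on one side and `CO`, `C=CC` and `[Br-]` on the other. With labels the step reads `C[O-:6].C[C@H:1]([CH3:8])[Br:9]>>C[OH:6].C[CH:1]=[CH2:8].[Br-:9]`. O6 carries the formal negative charge. H8 sits on the methyl carbon C8. C8 is joined to C1, and C1 carries Br9. The O6-H8 bond forms, the H8-C8 bond breaks, and the C1-Br9 bond breaks. The C8-C1 bond rises to a double bond.

The forecaster reasoned that a small alkoxide is a strong base, though not an extreme one. It reasoned that a polar aprotic continuum would not damp the anion strongly. The forecaster expected the base and the leaving group to bring the barrier down a little. It also expected the unactivated alkyl substrate to push the barrier up, and it thought that the pair must come together at a cost. On the proton, the forecaster pictured H8 roughly midway between C8 and O6, since deprotonation by a strong base should set the pace. The O6-H8 distance should then be somewhat longer than in the finished alcohol. On the leaving group, the forecaster argued that bromide departs readily and that a secondary carbon would support positive character at C1. The C1-Br9 bond should therefore be stretched considerably, yet with departure incomplete. With both components advanced, the forecaster concluded that the saddle point would lie near the middle of the transformation.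

The names of the two molecules come next: partner A is `C[O-:6]`, which bears O6, and partner B is `C[CH:1]([CH3:8])[Br:9]`, which bears C1, H8, C8 and Br9. The calculation locates an anti transition state, with an angle H8-C8-C1-Br9 of -178° at the transition state and an angle O6-H8-C8 of 174° at the transition state. As for the course of the step, the path runs in one stage.

The proton transfer is the natural place to start with distances. The optimised saddle point has O6-H8 measuring 1.48 Å at the transition state, against O6-H8 measuring 0.98 Å at the product end of the path. The blind forecast of 1.28 Å for O6-H8 at the transition state came out 0.20 Å too short. The bond that H8 leaves shows H8-C8 measuring 1.11 Å at the reactant end of the path and H8-C8 measuring 1.24 Å at the transition state.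

The leaving group is next. In the computed structures one finds C1-Br9 measuring 2.03 Å at the reactant end of the path and C1-Br9 measuring 2.43 Å at the transition state. For this bond, the forecast of 2.50 Å for C1-Br9 came out 0.07 Å too long, which counts as a hit.

Lengths alone do not say how far each bond has changed, and bond orders are the tool for that question. A word on definitions: the bond orders are of Wiberg's kind, in the IAO basis and the charges are IAO charges, at B3LYP-D3(BJ)/ma-def2-SVP (no p functions on hydrogen). At the saddle point the analysis returns an O6-H8 bond order of 0.25 at the transition state and an H8-C8 bond order of 0.62. The carbon skeleton and the leaving group show a C8-C1 bond order of 1.25 and a C1-Br9 bond order of 0.49. Expressed as progress, O6-H8 stands at 28% of its change in bond order, and H8-C8 stands at 32% of its change in bond order. For the bond to bromine, C1-Br9 stands at 45% of its change in bond order. Over the set, on average the three forming and breaking bonds stand at 35% of their change in bond order. Where the saddle point lies on the way from reactants to products is thereby addressed: the blind forecast that the transition state would be central does not hold: the saddle point is early.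

The charges trace the electron flow through the chain of atoms. Br9 carries -0.21 e on Br9 at the reactant end of the path and -0.59 e on Br9 at the transition state. O6 carries -0.98 e on O6 at the reactant end of the path and -0.82 e on O6 at the transition state. Between the molecules, partner A has given up 0.26 e of charge at the transition state.

The height of the saddle point remains. By convention, energies are given in electronic energy at ωB97M-V/def2-TZVP//B3LYP-D3(BJ)/ma-def2-SVP (no p functions on hydrogen) in a conductor-like polarizable continuum model of acetonitrile, unless something else is named, and a barrier is counted from the separated molecules; the geometries were optimised in that medium too. The climb can be split into the cost of deforming each molecule and the energy of their contact: the 0.2 kcal/mol of electronic energy to distort partner A, the 14.5 kcal/mol of electronic energy to distort partner B and the electronic interaction energy of -9.9 kcal/mol between them add up to the barrier of 4.8 kcal/mol in electronic energy above the separated molecules at B3LYP-D3(BJ)/ma-def2-SVP (no p functions on hydrogen) in a conductor-like polarizable continuum model of acetonitrile. The overall step has a -38.0 kcal/mol reaction energy in electronic energy between the separate, relaxed molecules of the two sides at ωB97M-V/def2-TZVP//B3LYP-D3(BJ)/ma-def2-SVP (no p functions on hydrogen) in a conductor-like polarizable continuum model of acetonitrile. The saddle point itself stands for a 6.7 kcal/mol barrier in electronic energy above the separated molecules at ωB97M-V/def2-TZVP//B3LYP-D3(BJ)/ma-def2-SVP (no p functions on hydrogen) in a conductor-like polarizable continuum model of acetonitrile. The blind forecast of 19.0 kcal/mol for the barrier in electronic energy above the separated molecules at ωB97M-V/def2-TZVP//B3LYP-D3(BJ)/ma-def2-SVP (no p functions on hydrogen) in a conductor-like polarizable continuum model of acetonitrile came out 12.3 kcal/mol too high.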